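`C/[N:6]=[CH:7]\[C:4](C)=[C:5](/C)O`

Four atoms carry every change in this step: C5, C4, C7 and N6, and at the saddle point these reacting atoms form a ring of four. The open chain is `C/[N:6]=[CH:7]\[C:4](C)=[C:5](/C)O`. In it N6 is doubly bonded to C7, C7 is singly bonded to C4, and C4 is doubly bonded to C5, the carbon that bears a methyl group and the hydroxyl group.

What has to happen for the chain to close? The product is `C[N:6]1[CH:7]=[C:4](C)[C@:5]1(C)O`. The two ends of the chain meet, and C5-N6 forms. C5-C4 drops to a single bond. C4-C7 rises to a double bond. C7-N6 drops to a single bond. C5 ends up with four different partners: N6, C4, a methyl group and the hydroxyl group.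

Where do the geometries come from? The saddle point and the minima on both sides of it were optimised at B3LYP-D3(BJ)/def2-SVP in the gas phase. Each other level enters as a single point on those structures.

How is an energy to be read in what comes next? Throughout, energies are given in electronic energy at B3LYP-D3(BJ)/def2-SVP in the gas phase, unless something else is named, and a barrier is counted from the minimum at the reactant end of the path.

How high is the climb to the saddle point, and what does a change of level do to that number? Three other levels are at hand, and each shift is counted from the level of the geometries.

What happens when the dispersion term is left off and the basis set is kept? In the calculation, going from B3LYP-D3(BJ)/def2-SVP to B3LYP/def2-SVP//B3LYP-D3(BJ)/def2-SVP, in electronic energy in the gas phase, moves the barrier, counted from the minimum at the reactant end of the path, by 0.2 kcal/mol, which counts as about the same.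

What does the next level do? Here going from B3LYP-D3(BJ)/def2-SVP to M06-2X/def2-TZVP//B3LYP-D3(BJ)/def2-SVP, in electronic energy in the gas phase, raises the barrier, counted from the minimum at the reactant end of the path, by 4.3 kcal/mol.

And the third one? For it, going from B3LYP-D3(BJ)/def2-SVP to ωB97M-V/def2-TZVP//B3LYP-D3(BJ)/def2-SVP, in electronic energy in the gas phase, raises the barrier, counted from the minimum at the reactant end of the path, by 2.0 kcal/mol.

Which barriers stand behind these shifts? Taken in the same order of levels, with the saddle point and the minima on both sides kept as optimised at B3LYP-D3(BJ)/def2-SVP, the barrier in electronic energy above the minimum at the reactant end of the path in the gas phase comes to 47.8 kcal/mol at B3LYP-D3(BJ)/def2-SVP, 48.1 kcal/mol at B3LYP/def2-SVP, 52.1 kcal/mol at M06-2X/def2-TZVP and 49.8 kcal/mol at ωB97M-V/def2-TZVP.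

What separates the closed product from the open chain in energy? At the level of the geometries the computed value is a 14.5 kcal/mol reaction energy in electronic energy between the minima at the two ends of the path at B3LYP-D3(BJ)/def2-SVP in the gas phase. The single points give a 13.7 kcal/mol reaction energy in electronic energy between the minima at the two ends of the path at B3LYP/def2-SVP//B3LYP-D3(BJ)/def2-SVP in the gas phase, then a 13.9 kcal/mol reaction energy in electronic energy between the minima at the two ends of the path at M06-2X/def2-TZVP//B3LYP-D3(BJ)/def2-SVP in the gas phase, then a 12.4 kcal/mol reaction energy in electronic energy between the minima at the two ends of the path at ωB97M-V/def2-TZVP//B3LYP-D3(BJ)/def2-SVP in the gas phase.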